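`Fc1ccc(-c2cn[c:3]([N:9]=[N+:1]=[N-:5])[n:6]c2)cc1`

Notes to self, going by the structures as drawn. C3 carries the azide group through N9, and C3 sits in a pyrimidine ring between two ring nitrogens: N6, and a second nitrogen with no label. N6 bears no substituent; in the ring it is bonded to C3 and to a carbon that carries a hydrogen. The azide chain runs C3, N9, N1, N5, with a formal plus charge on N1 and a formal minus charge on N5. The ring carbon opposite C3 bears a fluorophenyl group, with the fluorine para to the link between the two rings. The two remaining pyrimidine carbons each carry a hydrogen.

So the reactant is `Fc1ccc(-c2cn[c:3]([N:9]=[N+:1]=[N-:5])[n:6]c2)cc1`, a neutral molecule with the chain end N5 and the ring atom N6 both tied to C3. Counting round from C3 through N9, N1 and N5 to N6 gives five atoms, so joining the two ends closes a five-membered ring.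

That is the whole event. N6-N5 forms, and it is the one new bond on the list. C3-N9 gains double-bond character in the same step. No atom leaves, so reactant and product are isomers.

The product is `Fc1ccc(-c2cn[c:3]3[n:9][n:1][n:5][n:6]3c2)cc1`. Its new five-membered ring holds four nitrogens and C3, and it is fused to the six-membered ring, the two rings sharing C3 and N6. The formal charges of the azide group are gone as drawn. The unlabelled nitrogen stays beside C3 in the six-membered ring. The fluorophenyl group ends up on the same ring carbon as in the reactant, opposite C3.

As drawn, this reaction is an azide-tetrazole ring closure; a card of that class is counted over 38 such reactions that we have computed ourselves, each with a path that joins its two ends; all of them start from a 2-azidopyrimidine with a group at position 5. A barrier counts from the minimum at the reactant end of the path; all energies are electronic, at ωB97M-V/def2-TZVP//B3LYP-D3(BJ)/def2-SVP in the gas phase. On the card the middle eight tenths of the barriers run from 23.9 kcal/mol to 24.5 kcal/mol, around a median of 24.2 kcal/mol. Tried on its own members, each left out in turn, the median of the others misses the calculated barrier by 0.2 kcal/mol on the mean; 100% of these estimates lie within two kcal/mol. This reaction's own estimate, made without it, is 24.2 kcal/mol. Computed for this reaction itself, the barrier is 24.1 kcal/mol. This barrier lies inside the span in which eight of ten of the card's barriers lie. The estimate is 0.1 kcal/mol too high; this miss is about as large as the card's mean error, 0.2 kcal/mol. At the saddle point, N6-N5 measures 1.93 Å to 1.94 Å in eight of ten of the card's reactions, 1.93 Å by the card's estimate and 1.93 Å in the calculation. As judged by how far its bonds have changed, the saddle point is early.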